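`CO[CH2:2][C@@H:3](C=O)[O:7][C:8](SC)=[S:4]>>CO/[CH:2]=[CH:3]\C=O.CS[C:8](=[O:7])[SH:4]`

`CS[C:8](=[S:4])[O:7][C@H:3](C=O)[CH2:2]c1ccco1>>CS[C:8]([SH:4])=[O:7].O=C/[CH:3]=[CH:2]\c1ccco1`

The pair shown is made of two reactions of a single class: each time, from left to right as drawn, a Chugaev elimination.

Both the methoxy member and the 2-furyl member have one molecule on the left-hand side, with the same working end: a xanthate whose oxygen O7 sits on C3, a carbon that also carries the aldehyde group, and whose sulfur S4 is double-bonded to C8, next to a methylthio group. C2, the neighbour of C3, carries the hydrogen H2. The right-hand side of each reaction holds two molecules: an unsaturated aldehyde and a methyl ester of dithiocarbonic acid, which bears H2 on sulfur. The new bond is H2-S4. The H2-C2 and C3-O7 bonds are gone. C2-C3 rises to a double bond, O7-C8 rises to a double bond, and C8-S4 drops to a single bond. The one group that is changed stands on C2, an atom whose bonds change: the methoxy member has a methoxy group there, joined through its oxygen, and the 2-furyl member has a 2-furyl ring, joined through a ring carbon. On the right-hand side the group is on C2 of the unsaturated aldehyde, now an alkene carbon, and the sulfur-containing product is identical in the two reactions.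

Structures are not part of the comparison: reactants and products are the gas-phase ones in both media; one definition serves both members: right-hand side less left-hand side, taken between the separate, relaxed molecules of the two sides; the four reaction energies are electronic energies, computed at B3LYP-D3(BJ)/def2-SVP; lower means more negative or less positive, and a lower member is named only where the two differ by more than 1.0 kcal/mol.

The methoxy member's reaction energy in the gas phase amounts to 3.8 kcal/mol, the 2-furyl member's to 5.8 kcal/mol: the methoxy member is lower in reaction energy by 2.0 kcal/mol.

The reaction energies in a conductor-like polarizable continuum model of acetonitrile are -0.3 kcal/mol (the methoxy member) and 4.6 kcal/mol (the 2-furyl member); the methoxy member's reaction energy is the lower of the two, by 4.9 kcal/mol.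

Run the 2-furyl member's reaction forwards and the methoxy member's backwards, on paper: the energy of that exchange is the 2-furyl member's reaction energy less the methoxy member's.

The step from the gas phase to the conductor-like model of acetonitrile changes the reaction energy of the methoxy member by -4.1 kcal/mol and that of the 2-furyl member by -1.2 kcal/mol; that takes the difference from +2.0 kcal/mol to +4.9 kcal/mol: a change of 2.9 kcal/mol.

Within the class (124 counted pairs from 141 reactions), a reaction energy shifts by 1.2 kcal/mol in the median, a difference by 0.6 kcal/mol (sizes only); eight in ten differences change by 1.2 kcal/mol at most; of 96 pairs with a lower member in the gas phase, that member is still the lower in the conductor-like model of acetonitrile in 84, the other one in none, and the call is too close in 12; this pair was itself counted for the class.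

If a pair is a new one of this class, carry the difference in the gas phase over unchanged; eight times out of ten the difference in the conductor-like model of acetonitrile lies within 1.2 kcal/mol of that; the lower member stays the lower in 84 of 96 pairs that can be ranked; single reaction energies are shifted at least twice as much, 1.2 kcal/mol against 0.6 kcal/mol in the median; what is measured is the change of medium, not the error of the continuum model.

The rule, applied to this pair, misses by 2.9 kcal/mol, outside the 1.2 kcal/mol allowed; in the gas phase as in the conductor-like model of acetonitrile, the lower reaction energy belongs to the methoxy member.

How often such an estimate holds was counted on some computed cases of the class; for further cases it may hold less often.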